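Look first at what sits on the reacting atoms in `CC(C)[N:6]=[N+:2]=[N-:8].FC(F)C[C:7]#[CH:5]>>CC(C)[n:6]1[n:2][n:8][c:7](CC(F)F)[cH:5]1`. On the azide, N6 carries the isopropyl group, and N8 is the bare end of the chain N6, N2, N8. On the alkyne, C5 carries only a hydrogen, while C7 carries a methylene that leads on to the difluoromethyl group. Two new bonds form, N6-C5 and N8-C7, and the product is a five-membered ring with the isopropyl group on N6 and the side chain on C7.

As drawn, from left to right, this step is a 1,3-dipolar cycloaddition of an azide to an alkyne.

The forecaster reasoned that the difluoromethyl group stands one carbon away from the triple bond and should pull on it only slightly. The forecaster judged the azide an ordinary one. The forecaster expected that small pull to shave only a little off the barrier of a generic alkyl azide and alkyl alkyne. The forecaster reasoned that trading the triple bond and the azide's pi system for two new sigma bonds and the new ring should release plenty of energy. It thought the side chain would alter this only slightly.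

What follows is electronic energy at ωB97M-V/def2-TZVP on geometries from B3LYP-D3(BJ)/def2-SVP in the gas phase, with each barrier counted from the separated molecules, wherever nothing else is named. The calculation puts the climb at a 19.1 kcal/mol barrier at ωB97M-V/def2-TZVP//B3LYP-D3(BJ)/def2-SVP in the gas phase, in electronic energy, above the separated molecules. The blind forecast of 25.0 kcal/mol for the barrier in electronic energy above the separated molecules at ωB97M-V/def2-TZVP//B3LYP-D3(BJ)/def2-SVP in the gas phase turned out 5.9 kcal/mol too high.

A chemist planning a reaction will ask which of several figures to use. With zero-point energy included, the figure is a 20.0 kcal/mol barrier at ωB97M-V/def2-TZVP//B3LYP-D3(BJ)/def2-SVP in the gas phase, in electronic energy with zero-point energy, above the separated molecules. Enthalpy gives a 19.7 kcal/mol barrier at ωB97M-V/def2-TZVP//B3LYP-D3(BJ)/def2-SVP in the gas phase, in enthalpy, above the separated molecules.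

The next figures take the height of the saddle point above the start and count in heat and entropy at a set temperature and pressure. The harmonic treatment gives a 32.0 kcal/mol barrier at ωB97M-V/def2-TZVP//B3LYP-D3(BJ)/def2-SVP in the gas phase, in free energy (harmonic, 1 atm), above the separated molecules. Treating the low modes after Grimme gives a 33.2 kcal/mol barrier at ωB97M-V/def2-TZVP//B3LYP-D3(BJ)/def2-SVP in the gas phase, in free energy (low modes after Grimme, 1 atm), above the separated molecules. Moving the harmonic figure to the other standard state yields a 30.1 kcal/mol barrier at ωB97M-V/def2-TZVP//B3LYP-D3(BJ)/def2-SVP in the gas phase, in free energy (harmonic, 1 M), above the separated molecules. The same move for the Grimme figure yields a 31.3 kcal/mol barrier at ωB97M-V/def2-TZVP//B3LYP-D3(BJ)/def2-SVP in the gas phase, in free energy (low modes after Grimme, 1 M), above the separated molecules.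

Next comes the question of where the count starts. Counted from the complex of the two partners the barrier in electronic energy at B3LYP-D3(BJ)/def2-SVP in the gas phase is 5.5 kcal/mol higher than counted from the separated molecules. One caution: in a basis of this size each partner borrows the other's basis functions once the two are close, which lowers the complex and the transition state by a few kcal/mol against the separated molecules (basis-set superposition). The complex of the two partners is the minimum at the reactant end of the path, and it serves as a starting point of its own. From that minimum the calculation has a 22.8 kcal/mol barrier at ωB97M-V/def2-TZVP//B3LYP-D3(BJ)/def2-SVP in the gas phase, in electronic energy, above the complex of the two partners. The free energy from there, with the Grimme treatment, stands at a 24.7 kcal/mol barrier at ωB97M-V/def2-TZVP//B3LYP-D3(BJ)/def2-SVP in the gas phase, in free energy (low modes after Grimme, 1 atm), above the complex of the two partners.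

The path ends at the product. The geometry level shows a reaction energy of -71.7 kcal/mol at B3LYP-D3(BJ)/def2-SVP in the gas phase, in electronic energy, between the minima at the two ends of the path. The path also has a reaction energy of -73.2 kcal/mol at ωB97M-V/def2-TZVP//B3LYP-D3(BJ)/def2-SVP in the gas phase, in electronic energy, between the minima at the two ends of the path. The two sides have a reaction energy of -76.8 kcal/mol at ωB97M-V/def2-TZVP//B3LYP-D3(BJ)/def2-SVP in the gas phase, in electronic energy, between the separate, relaxed molecules of the two sides. The blind forecast of -60.0 kcal/mol for the reaction energy in electronic energy between the separate, relaxed molecules of the two sides at ωB97M-V/def2-TZVP//B3LYP-D3(BJ)/def2-SVP in the gas phase turned out 16.8 kcal/mol too high.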